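`COCC1([S@@H+:8][Si-:3](C)C)CC1`

Two bonds are at stake, Si3-H8 and S8-H8, so start from the step as drawn: `COCC1([S@@H+:8][Si-:3](C)C)CC1>>COCC1([S:8][SiH:3](C)C)CC1`. Read it with me. On the left H8 is bonded to S8, and on the right it is bonded to Si3, so Si3-H8 forms and S8-H8 breaks. S8 and Si3 stay joined on both sides of the arrow. On the left S8 carries a positive formal charge and Si3 a negative one, and on the right both formal charges are gone. Si3 keeps its two methyl groups throughout. The rest of the molecule holds a three-membered carbon ring, and one ring carbon bears a methoxymethyl group.

The step drawn here, read from left to right, is a shift of a hydrogen from sulfur to silicon in the Lewis adduct of a silylene with a single thiol molecule, the second half of the insertion into the S-H bond, computed in the gas phase.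

So how high is the saddle point between these two ends? And when you say "the barrier", which number do you mean? Fix the convention before any value: unless the sentence names something else, read every energy as electronic energy at ωB97M-V/def2-TZVP on geometries from B3LYP-D3(BJ)/def2-SVP in the gas phase and every barrier as measured from the reactant at its lowest located minimum.

Start with the bare electronic energy, where the calculation gives a barrier of 13.8 kcal/mol above the reactant at its lowest located minimum, in electronic energy at ωB97M-V/def2-TZVP//B3LYP-D3(BJ)/def2-SVP in the gas phase. What comes next? Zero-point energy, with a barrier of 11.4 kcal/mol above the reactant at its lowest located minimum, in electronic energy with zero-point energy at ωB97M-V/def2-TZVP//B3LYP-D3(BJ)/def2-SVP in the gas phase. Enthalpy brings a barrier of 11.3 kcal/mol above the reactant at its lowest located minimum, in enthalpy at ωB97M-V/def2-TZVP//B3LYP-D3(BJ)/def2-SVP in the gas phase.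

Now for the quantity many of you will reach for. The free energy of activation is the free energy of the saddle point minus that of the reactant, at a stated temperature and standard state. In the harmonic treatment, the step has a barrier of 11.2 kcal/mol above the reactant at its lowest located minimum, in free energy (harmonic, 1 atm) at ωB97M-V/def2-TZVP//B3LYP-D3(BJ)/def2-SVP in the gas phase. Treat the low modes after Grimme and you find a barrier of 11.3 kcal/mol above the reactant at its lowest located minimum, in free energy (low modes after Grimme, 1 atm) at ωB97M-V/def2-TZVP//B3LYP-D3(BJ)/def2-SVP in the gas phase. Seen as a shift, at B3LYP-D3(BJ)/def2-SVP in the gas phase, free energy (low modes after Grimme, 1 atm) in place of electronic energy lowers the barrier, counted from the reactant at its lowest located minimum, by 2.5 kcal/mol.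

What about the standard state? Switch it, and the harmonic treatment gives a barrier of 11.2 kcal/mol above the reactant at its lowest located minimum, in free energy (harmonic, 1 M) at ωB97M-V/def2-TZVP//B3LYP-D3(BJ)/def2-SVP in the gas phase. The Grimme treatment, switched in the same way, gives a barrier of 11.3 kcal/mol above the reactant at its lowest located minimum, in free energy (low modes after Grimme, 1 M) at ωB97M-V/def2-TZVP//B3LYP-D3(BJ)/def2-SVP in the gas phase.

From where do you count? The reactant is one molecule. The path also has a minimum at its reactant end, and that is a starting point of its own. Take it as your zero and the climb comes out as a barrier of 13.9 kcal/mol above the minimum at the reactant end of the path, in electronic energy at ωB97M-V/def2-TZVP//B3LYP-D3(BJ)/def2-SVP in the gas phase.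

Where does the step lead?

The step has a reaction energy of -56.2 kcal/mol between the minima at the two ends of the path, in electronic energy at ωB97M-V/def2-TZVP//B3LYP-D3(BJ)/def2-SVP in the gas phase.

The path has a reaction energy of -54.0 kcal/mol between the minima at the two ends of the path, in electronic energy at B3LYP-D3(BJ)/def2-SVP in the gas phase.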